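`CC[C@:7]12C(C)=[CH:8][C@H:5]([N:10]=[N:3]1)[N:6]=[N:1]2`

The drawing has two bonds to break, C7-N1 and N6-C5, and none to make. Here is the reaction on our board: `CC[C@:7]12C(C)=[CH:8][C@H:5]([N:10]=[N:3]1)[N:6]=[N:1]2>>CC[c:7]1c(C)[cH:8][cH:5][n:10][n:3]1.[N:6]#[N:1]`. As drawn, from left to right, this step is a retro-Diels-Alder loss of dinitrogen from the bicyclic adduct of an azine and an alkyne.

Let us walk round the reactant, `CC[C@:7]12[N:1]=[N:6][C@H:5]([CH:8]=C1C)[N:10]=[N:3]2`, atom by atom. C7 carries the ethyl group and is bonded to N1 and to N3. C5 carries a hydrogen and is bonded to N6 and to N10. Three bridges join these two bridgehead carbons. One is the N1-N6 unit, drawn with a double bond. Another is the N10-N3 unit, also drawn with a double bond. The third runs from C5 through C8 to the carbon with the methyl group and on to C7, with a double bond between C8 and that methyl-bearing carbon.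

Cut C7-N1 and N6-C5 and the N1-N6 bridge leaves as dinitrogen, `N#N`. The other two bridges remain in one six-membered ring, `CC[c:7]1[n:3][n:10][cH:5][cH:8]c1C`, whose atoms are C7, N3, N10, C5, C8 and the methyl-bearing carbon. The ethyl group stays on C7, and C8 keeps its hydrogen.

Now we take the path itself, from the reactant end to the product end. Energies are given in electronic energy at B3LYP-D3(BJ)/def2-SVP in the gas phase and a barrier is counted from the minimum at the reactant end of the path, unless something else is named. By bond order is meant the Wiberg bond order in the IAO basis, by charge the IAO charge.

How high is the climb to the saddle point? For this step the calculation finds a 1.1 kcal/mol barrier in electronic energy above the minimum at the reactant end of the path at B3LYP-D3(BJ)/def2-SVP in the gas phase. Set beside it stands a 1.9 kcal/mol barrier in electronic energy above the minimum at the reactant end of the path at ωB97M-V/def2-TZVP//B3LYP-D3(BJ)/def2-SVP in the gas phase.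

Where does the transition state lie on the way? The transition state lies at 14% of the stretch of the path in which the bonds change.

How far have the two breaking bonds gone at that saddle point? At the transition state the two breaking bonds stand, on average, at 22% of their change in bond order; under 40% counts as early and over 60% as late, so it is early; the per cent of the stretch measures something else, the place on the way.

Do N6-C5 and C7-N1 change one after the other, or together? Along the path N6-C5 and C7-N1 change together. The path has a single stage.

Our eyes go back to C7 and C5, the carbons that hold N1 and N6. 25% into the stretch of the path in which the bonds change, the electronic energy at B3LYP-D3(BJ)/def2-SVP in the gas phase stands at 0.4 kcal/mol below the minimum at the reactant end of the path; C7-N1 is 1.79 Å long (bond order 0.55), N6-C5 is 1.79 Å long (0.56).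

We stay with the same pair of bonds, C7-N1 and N6-C5. 99% into that stretch the energy stands at -45.0 kcal/mol; C7-N1 is 2.43 Å long (bond order 0.05), N6-C5 is 2.47 Å long (0.05).

From the point at 99% of that stretch the energy has 17.3 kcal/mol yet to fall to the minimum at the product end of the path. For the whole step we have a reaction energy of -62.3 kcal/mol in electronic energy between the minima at the two ends of the path at B3LYP-D3(BJ)/def2-SVP in the gas phase.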